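`C[N:6]([C:5](c1ccccc1Cl)=[O:9])[SiH:8](C)C`

Nitrogen N6 carries a methyl group and a dimethylsilyl group, and right next to it stands the carbonyl carbon C5 with its chlorinated aryl ring: `C[N:6]([C:5](c1ccccc1Cl)=[O:9])[SiH:8](C)C>>C/[N:6]=[C:5](\c1ccccc1Cl)[O:9][SiH:8](C)C`. As drawn, from left to right, this step is a 1,3-shift of a silyl group from nitrogen to oxygen. The left-hand molecule is an amide with silicon on its nitrogen. C5 is double-bonded to O9 and single-bonded to N6, and the benzene ring on C5 bears its chlorine on the ring carbon beside the point of attachment. Si8 holds one hydrogen and two methyl groups. The right-hand molecule is a silyl imidate, an open-chain isomer of the amide. In it, N6 has two neighbours, the methyl carbon and C5, and O9 has two, C5 and Si8. Si8-O9 is the new bond on the product side, and Si8-N6 is gone: Si8 passes from N6 to O9. N6-C5 rises to a double bond, and C5-O9 drops to a single bond. Across that double bond, the methyl group on N6 and O9 are drawn trans, which places the methyl group on the side of the aryl ring. All energies are electronic energies in the gas phase; both levels are run on one set of geometries, from B3LYP-D3(BJ)/def2-SVP; by reaction energy is meant the difference between the reactant and the product, each at its lowest located minimum. The reaction energy of this step is 2.2 kcal/mol at B3LYP/def2-SVP, 4.0 kcal/mol at B3LYP-D3(BJ)/def2-SVP, a shift of +1.8 kcal/mol. For this class (198 counted steps), the shift has a median of +1.9 kcal/mol, eight of ten from +1.0 kcal/mol to +3.6 kcal/mol; this step is among those counted and lies inside that span. As to a further step of the class, the class's rule gives that step's reaction energy at B3LYP-D3(BJ)/def2-SVP as the one at B3LYP/def2-SVP plus 1.9 kcal/mol, give or take 1.7 kcal/mol (how far that span reaches from its median); that margin is on the change of level alone. This step by the rule: 2.2 kcal/mol plus 1.9 kcal/mol comes to 4.1 kcal/mol; at B3LYP-D3(BJ)/def2-SVP the calculation gives 4.0 kcal/mol; the difference, 0.1 kcal/mol, is inside the margin.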